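`CO[B:9](OC)[C@H:6]1[CH:3]=[CH:7][C:8](Cl)=[CH:2]1`

The molecule is built on a five-membered carbon ring. Its one saturated carbon, C6, holds a hydrogen and B9, a boron atom with two methoxy groups. C3 and C2 flank C6. C3 is double-bonded to C7, and C2 is double-bonded to C8, the carbon that carries the chlorine. The step as drawn is `CO[B:9](OC)[C@H:6]1[CH:3]=[CH:7][C:8](Cl)=[CH:2]1>>CO[B:9](OC)[C@@H:3]1[CH:6]=[CH:2][C:8](Cl)=[CH:7]1`. Reading across, B9-C3 forms and B9-C6 breaks. C6-C2 rises to a double bond, C7-C8 rises to a double bond, C3-C7 drops to a single bond and C8-C2 drops to a single bond.

As drawn, from left to right, this step is a [1,5]-sigmatropic shift of a boryl group around a cyclopentadiene ring. The two sides of this step are mirror images of one molecule, which a drawing without stereo marks does not show: the step is degenerate.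

From the structures alone, the forecaster pictured a bridged arrangement with boron sitting over C6 and C3 at once. It reasoned that the empty boron orbital would accept electron density from the diene and from the departing bond. It also reasoned that the oxygen lone pairs would make boron a weaker acceptor and would raise the barrier somewhat. It expected only a small effect on the barrier from the chlorine on C8. For the energy of reaction, the forecaster reasoned that both ends had the same constitution and that the shift would produce the mirror-image arrangement. It concluded that the two ends should have the same electronic energy.

Here the level is ωB97M-V/def2-TZVP//B3LYP-D3(BJ)/def2-SVP in the gas phase, energies are told in electronic energy and a barrier is measured from the reactant at its lowest located minimum, save where something else is named. For this shift the calculation gives a 16.2 kcal/mol barrier in electronic energy above the reactant at its lowest located minimum at ωB97M-V/def2-TZVP//B3LYP-D3(BJ)/def2-SVP in the gas phase. As to the height of the climb, the blind forecast of 22.0 kcal/mol for the barrier in electronic energy above the reactant at its lowest located minimum at ωB97M-V/def2-TZVP//B3LYP-D3(BJ)/def2-SVP in the gas phase came out 5.8 kcal/mol too high.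

The same structures can now be taken through other levels of theory. Keeping the structures of the saddle point and of the minima on both sides as B3LYP-D3(BJ)/def2-SVP gave them, the barrier in electronic energy above the reactant at its lowest located minimum in the gas phase is 16.5 kcal/mol at B3LYP-D3(BJ)/def2-SVP, 17.1 kcal/mol at B3LYP-D3(BJ)/6-31G(d), 17.6 kcal/mol at B3LYP-D3(BJ)/def2-TZVP, 14.9 kcal/mol at M06-2X/def2-TZVP and 16.2 kcal/mol at ωB97M-V/def2-TZVP.

Each of these values can then be compared with the one from the level that supplied the geometries. In the first comparison, set against B3LYP-D3(BJ)/def2-SVP, B3LYP-D3(BJ)/6-31G(d)//B3LYP-D3(BJ)/def2-SVP moves the barrier, counted from the reactant at its lowest located minimum, by 0.6 kcal/mol: the two values count as about the same; both barriers are in electronic energy in the gas phase. In the second, set against B3LYP-D3(BJ)/def2-SVP, B3LYP-D3(BJ)/def2-TZVP//B3LYP-D3(BJ)/def2-SVP raises the barrier, counted from the reactant at its lowest located minimum, by 1.1 kcal/mol; both barriers are in electronic energy in the gas phase. In the third, set against B3LYP-D3(BJ)/def2-SVP, M06-2X/def2-TZVP//B3LYP-D3(BJ)/def2-SVP lowers the barrier, counted from the reactant at its lowest located minimum, by 1.6 kcal/mol; both barriers are in electronic energy in the gas phase.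

The step leads to the mirror-image molecule. The path shows a reaction energy of 0.0 kcal/mol in electronic energy between the minima at the two ends of the path at B3LYP-D3(BJ)/def2-SVP in the gas phase. It also shows a reaction energy of 0.0 kcal/mol in electronic energy between the minima at the two ends of the path at ωB97M-V/def2-TZVP//B3LYP-D3(BJ)/def2-SVP in the gas phase. The calculation finds a reaction energy of 0.0 kcal/mol in electronic energy between the reactant and the product, each at its lowest located minimum at ωB97M-V/def2-TZVP//B3LYP-D3(BJ)/def2-SVP in the gas phase. The blind forecast of 0.0 kcal/mol for the reaction energy in electronic energy between the reactant and the product, each at its lowest located minimum at ωB97M-V/def2-TZVP//B3LYP-D3(BJ)/def2-SVP in the gas phase came out exactly right, which counts as a hit.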